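The forecaster thought at once of a hydrogen hopping between two neighbouring ring carbons. The starting material is `Cc1cocc1N`, a furan carrying a methyl group and an amino group. With labels it is `C[c:5]1c(N)c[o:7][cH:1]1`. H1 sits on C1, the ring carbon bonded to the ring oxygen O7. Next to C1 stands C5, which carries the methyl group. In this step C1-H1 breaks and C5-H1 forms. The drawn product is `C[C@H:5]1[C-:1]=[O+:7]C=C1N`, where C5 holds four single bonds, C1 bears a formal negative charge and O7 a formal positive one. The three reacting atoms C1, C5 and H1 make up a ring of three at the transition state.

The forecaster reasoned that giving up the conjugated five-membered ring for such a charge-separated species should cost a great deal of energy. It reasoned that the way back, with the hydrogen returning to C1, should need only a small extra push. The forward barrier was therefore expected to be the energy cost of the reaction plus that small push. The forecaster judged that the amino and methyl groups would do next to nothing to ease the step. It thought that donation from O7 toward C1 would make the product tolerable, but that this would not make the step easy.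

On geometry, the forecaster argued that a product lying so high should stamp its shape on the transition state. It expected the hydrogen to be almost handed over, with the old bond to C1 stretched and the new bond to C5 close to its final length. The forecaster pictured H1 bridging the two carbons in a tight three-centre arrangement.

Now to what the calculation gives, geometry to begin with. The starting furan has C1-H1 at 1.09 Å at the reactant end of the path, and the finished bond in the product shows C5-H1 at 1.11 Å at the product end of the path. At the saddle point the hydrogen bridges both carbons: C5-H1 at the transition state, 1.28 Å, is shorter than C1-H1, 1.36 Å. To say how much bonding each contact holds, a convention is needed: the charges are IAO charges and the bond orders are of Wiberg's kind, in the IAO basis, at B3LYP-D3(BJ)/def2-SVP. The calculation then gives a bond order of 0.49 for C5-H1 at the transition state and a bond order of 0.40 for C1-H1. Averaged over both, the two forming and breaking bonds have made 57% of their change in bond order on average. As for the course of the shift, along the path the bonds change in one stage. The migrating hydrogen carries 0.15 e on H1 at the reactant end of the path and 0.23 e on H1 at the transition state. The carbon it leaves holds 0.01 e on C1 at the reactant end of the path and -0.16 e on C1 at the transition state.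

For the energies, the level is ωB97M-V/def2-TZVP//B3LYP-D3(BJ)/def2-SVP in the gas phase and the energies are given in electronic energy, unless something else is named; a barrier is counted from the minimum at the reactant end of the path. The calculation gives a reaction energy of 55.3 kcal/mol in electronic energy between the minima at the two ends of the path at ωB97M-V/def2-TZVP//B3LYP-D3(BJ)/def2-SVP in the gas phase. The climb to the saddle point comes out as a barrier of 66.1 kcal/mol in electronic energy above the minimum at the reactant end of the path at ωB97M-V/def2-TZVP//B3LYP-D3(BJ)/def2-SVP in the gas phase.

That leaves the guesses, one at a time. On the height of the climb, the blind forecast of 78.0 kcal/mol for the barrier in electronic energy above the minimum at the reactant end of the path at ωB97M-V/def2-TZVP//B3LYP-D3(BJ)/def2-SVP in the gas phase came out 11.9 kcal/mol too high. On the new bond to the methyl-bearing carbon, the blind forecast of 1.24 Å for C5-H1 at the transition state came out 0.04 Å too short, which counts as a hit. On the old bond next to oxygen, the forecast of 1.42 Å for C1-H1 came out 0.06 Å too long, which counts as a hit. On where the saddle point lies along the path, the blind forecast that the transition state would be late does not hold: the saddle point is central.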